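The structures as drawn: `C1CC1/[CH:3]=[CH:6]/[CH:7]=[CH2:9].C/[CH:5]=[CH:1]/[N+](=O)[O-]>>C[C@H:5]1[C@H:3](C2CC2)[CH:6]=[CH:7][CH2:9][C@@H:1]1[N+](=O)[O-]`. C3 carries a cyclopropyl ring, and C9 is a methylene end, with C6 and C7 as the two inner carbons between them. On the other partner, C5 carries a methyl group and C1 carries the nitro group. The two new bonds pair these ends up: C9-C1 forms and C3-C5 forms. So the methylene end goes to the nitro-bearing carbon, and the cyclopropyl-bearing carbon goes to the methyl-bearing one. C6-C3 drops to a single bond, C9-C7 drops to a single bond, C1-C5 drops to a single bond, and C7-C6 rises to a double bond. The product is a six-membered carbon ring with methyl, cyclopropyl and nitro on three neighbouring ring carbons. At the transition state the reacting atoms form a ring of six atoms, and its shape is endo, with nitro as the reference group.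

The step drawn here, read from left to right, is a Diels-Alder reaction.

Questions for my later self. How high is the saddle point? From which starting point is that height counted? What happens to the number on the same geometries with another method? Where does the step end up?

Unless the sentence names something else, read every energy as electronic energy at ωB97M-V/def2-TZVP on geometries from B3LYP-D3(BJ)/def2-SVP in the gas phase and every barrier as measured from the separated molecules. For this saddle point the calculation gives a barrier that comes to 18.5 kcal/mol above the separated molecules, in electronic energy at ωB97M-V/def2-TZVP//B3LYP-D3(BJ)/def2-SVP in the gas phase.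

Now the starting point of the count. The two partners also form a complex, and that minimum at the reactant end of the path is a zero of its own. That zero gives a barrier that comes to 19.6 kcal/mol above the complex of the two partners, in electronic energy at ωB97M-V/def2-TZVP//B3LYP-D3(BJ)/def2-SVP in the gas phase.

How far apart do the two zeros lie for the method that made the geometries? Counted from the complex of the two partners the barrier in electronic energy at B3LYP-D3(BJ)/def2-SVP in the gas phase is 3.1 kcal/mol higher than counted from the separated molecules. The depth of the complex is no sharp number here: in a double-zeta basis close partners borrow each other's basis functions, and that lowers both the complex and the transition state by a few kcal/mol against the separated molecules.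

Note to self: whenever I quote this saddle point, name the zero and the method alongside it. Next I keep the structures fixed and change the method alone.

With the saddle point and the minima on both sides kept as optimised at B3LYP-D3(BJ)/def2-SVP, the barrier in electronic energy above the separated molecules in the gas phase comes to 12.2 kcal/mol at B3LYP-D3(BJ)/def2-SVP, 12.0 kcal/mol at B3LYP-D3(BJ)/6-31G(d), 16.9 kcal/mol at B3LYP-D3(BJ)/def2-TZVP, 15.8 kcal/mol at ωB97X-D/def2-SVP and 18.5 kcal/mol at ωB97M-V/def2-TZVP.

Now the shifts, one at a time. With B3LYP-D3(BJ)/def2-SVP as the reference, B3LYP-D3(BJ)/6-31G(d)//B3LYP-D3(BJ)/def2-SVP moves the barrier, counted from the separated molecules, by no more than 0.2 kcal/mol, in electronic energy in the gas phase: the two values count as about the same. Next, with B3LYP-D3(BJ)/def2-SVP as the reference, B3LYP-D3(BJ)/def2-TZVP//B3LYP-D3(BJ)/def2-SVP gives a barrier, counted from the separated molecules, that is 4.7 kcal/mol higher, in electronic energy in the gas phase. Then, with B3LYP-D3(BJ)/def2-SVP as the reference, ωB97X-D/def2-SVP//B3LYP-D3(BJ)/def2-SVP gives a barrier, counted from the separated molecules, that is 3.6 kcal/mol higher, in electronic energy in the gas phase.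

Last question: where does the step lead? The geometry method gives a reaction energy of -39.6 kcal/mol between the minima at the two ends of the path, in electronic energy at B3LYP-D3(BJ)/def2-SVP in the gas phase. The step shows a reaction energy of -43.4 kcal/mol between the minima at the two ends of the path, in electronic energy at ωB97M-V/def2-TZVP//B3LYP-D3(BJ)/def2-SVP in the gas phase.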